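Which bonds change when this azine meets this alkene, and how high is the barrier?

Start with what sits on the reacting atoms in the drawing: `C[c:8]1[n:3][n:1][cH:10][n:6][n:7]1.CC/[CH:9]=[CH:2]/C>>CC[C@H:9]1[C@H:10]2[N:1]=[N:3][C@:8](C)([N:7]=[N:6]2)[C@@H:2]1C`. The step drawn here, read from left to right, is a Diels-Alder reaction of an azine with an alkene.

The azine `C[c:8]1[n:3][n:1][cH:10][n:6][n:7]1` is a six-membered ring of four nitrogens and two carbons. Going round it, the atoms run C8, N3, N1, C10, N6, N7, and N7 closes back onto C8. C8 carries a methyl group and C10 carries a hydrogen. Two links of two nitrogens each join these carbons: N3 and N1 on one side, N7 and N6 on the other.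

The alkene `CC/[CH:9]=[CH:2]/C` is an open chain of five carbons with one trans double bond, C2-C9. C2 bears a methyl group and a hydrogen, and C9 bears an ethyl group and a hydrogen.

The reaction as drawn pairs the methyl-bearing C8 with the methyl-bearing C2, and the hydrogen-bearing C10 with the ethyl-bearing C9. Two bonds form: C8-C2 and C10-C9. In the alkene, C2-C9 drops to a single bond. In the azine ring, C8-N3, C8-N7, N1-C10 and N6-C10 each drop to a single bond, while N3-N1 and N7-N6 each rise to a double bond.

The product `CC[C@H:9]1[C@H:10]2[N:1]=[N:3][C@:8](C)([N:7]=[N:6]2)[C@@H:2]1C` is bicyclic. C8 and C10 are its bridgeheads, joined by three bridges of two atoms each, and the carbon bridge from the alkene is the new one. Each of the four reacting carbons now has four single bonds: C8 keeps its methyl group, C10 its hydrogen, C2 its methyl group and hydrogen, and C9 its ethyl group and hydrogen.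

Counted from the separated molecules; in this class two molecules meet at the saddle point; all at B3LYP-D3(BJ)/def2-SVP in the gas phase, the geometries and harmonic frequencies too. Zero-point energy is what a molecule's vibrations keep at absolute zero; a barrier takes in its change from starting point to saddle point. 9.9 kcal/mol in electronic energy, 12.0 kcal/mol with zero-point energy: a correction of +2.1 kcal/mol. Four in five of 223 counted reactions of the class show a correction from +1.5 kcal/mol to +2.1 kcal/mol, median +1.8 kcal/mol. What to try on a further reaction of the class: add 1.8 kcal/mol, allow a margin of 0.3 kcal/mol; at least four cases in five stayed inside that. For this reaction the sum is 11.7 kcal/mol, the computed barrier 12.0 kcal/mol: a gap of 0.3 kcal/mol, inside the margin.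

How often such an estimate holds was counted on some computed cases of the class; for further cases it may hold less often.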